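Take a look at this step with me: `C(/c1cc(cc([c:2]1[O-:6])Cl)Cl)=N\c1sc(c(c1C#N)C)-c1ccccc1.C[CH2:4][Br:5]>>c1cccc(c1)-c1sc(/N=C/c2cc(Cl)cc([c:2]2[O:6][CH2:4]C)Cl)c(c1C)C#N.[Br-:5]`. The change drawn is a halide displacement at carbon by an aryloxide.

What goes through a forecaster's mind on seeing only these structures? The forecaster thought of O6 as a poor nucleophile for an oxygen anion. It reasoned that the charge should spread into the ring and that the two chloro groups should draw it off. It argued that the conjugated imine should carry the charge further, out toward the thiophene with its cyano group. What does it cost such an anion to bond at C4? The forecaster reasoned that the oxygen would have to give up much of that delocalisation. It thought the methyl group on C4 would add a penalty too, compared with a methyl electrophile. Bromide should be a good leaving group, but the driving force should be small. The forecaster concluded that the barrier should stand clearly above that of simple alkoxides.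

And the two changing bonds at the saddle point, what would you guess for those? The forecaster judged nucleophile and leaving group to be of comparable stability. It expected C4-Br5 to be stretched beyond its normal length. It reasoned that a weakly donating oxygen anion should leave O6-C4 long and beyond a finished ether bond.

Now you can set all of this beside the calculation. The source of both energies and geometries is OrbMol v2, a neural network potential. From here on, counting starts at the complex of both partners, in gas-phase free energy (1 atm, 298 K, low modes treated after Grimme), if nothing else is said.

How high is the climb? The computation shows a barrier of 23.2 kcal/mol. The blind guess of 21.0 kcal/mol for the barrier lay 2.2 kcal/mol too low. A single starting conformer lies behind the barrier.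

Turn now to the bonds, and note that GFN2-xTB gave charges and Wiberg bond orders. Take the bond that forms. The product has O6-C4 at 1.45 Å at the path's end. The saddle point has O6-C4 of length 1.99 Å in the transition structure. The guess of 1.97 Å for O6-C4 proved 0.02 Å too short. The same saddle point carries O6-C4 with a bond order of 0.33 and C2-O6 with a bond order of 1.36.

What about the bond that breaks? The reactant has a C4-Br5 distance of 1.97 Å at the path's start. At the saddle point you read C4-Br5 with a bond order of 0.49 at the saddle point and C4-Br5 measuring 2.53 Å in the transition state. The guess of 2.40 Å for C4-Br5 turned out 0.13 Å too short. The potential approximates ωB97M-V in def2-TZVPD.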